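`C1CC1[C:4]([CH:5]=[CH2:3])=[O:1].C1[CH:2]=[CH:8]1`

The bonds that have to be made and broken, with C3, C2, O1 and C8 at their ends, are read from the drawn reaction: `C1CC1[C:4]([CH:5]=[CH2:3])=[O:1].C1[CH:2]=[CH:8]1>>C1CC1[C:4]1=[CH:5][CH2:3][C@@H:2]2C[C@@H:8]2[O:1]1`. As drawn, from left to right, this step is a hetero-Diels-Alder reaction of a heterodiene with an alkene. On the left stand two molecules. The first, `[CH2:3]=[CH:5][C:4](=[O:1])C1CC1`, is cyclopropyl vinyl ketone: its carbonyl carbon C4 bears the cyclopropyl group, and its chain of four atoms runs O1, C4, C5, C3, with double bonds C4-O1 and C3-C5. The second, `[CH:8]1=[CH:2]C1`, is cyclopropene: a three-membered ring of C2, C8 and a methylene carbon, with a double bond between C2 and C8. On the right stands one molecule, `[CH:5]1=[C:4](C2CC2)[O:1][C@H:8]2C[C@H:2]2[CH2:3]1`. Two bonds form: C3-C2 joins the methylene end of the ketone's alkene to one alkene carbon of cyclopropene, and O1-C8 joins the carbonyl oxygen to the other. C4-O1 drops to a single bond, C3-C5 drops to a single bond, and C2-C8 drops to a single bond. C5-C4 rises to a double bond, the one double bond of the product, with O1 on its C4 end. The new ring has six members, O1, C4, C5, C3, C2 and C8, and shares C2-C8 with the three-membered ring. C2 and C8 each carry one hydrogen and are stereocentres in the product, and C3 is a methylene carbon there. Throughout this class two molecules become one; a single level serves throughout, B3LYP-D3(BJ)/def2-SVP in the gas phase, for geometries and harmonic frequencies too; for both reaction energies the reactant side's energy is taken off the product side's: a difference between the separate, relaxed molecules of the two sides; free energies are for ideal gases at 298.15 K, each species at 1 atm. This step's reaction energy: -54.5 kcal/mol in electronic energy, -35.4 kcal/mol in free energy; the correction is +19.1 kcal/mol. The entropy term alone comes to +14.8 kcal/mol: the product is one molecule where two moved and turned freely, and that motion is now vibration; zero-point energy and thermal enthalpy make up the other +4.3 kcal/mol of the correction. Leaving the class aside and counting all 22,021 computed steps in which two molecules become one, none larger than 28 non-hydrogen atoms, the median of the corrections is +18.1 kcal/mol and four in five fall between +16.1 kcal/mol and +19.7 kcal/mol; without a class to go by, the estimate is the electronic reaction energy plus 18.1 kcal/mol, give or take 2.0 kcal/mol. The margin is too narrow for some kinds of joining, though, whose correction is only about 15 kcal/mol. +19.1 kcal/mol is the median correction of 174 counted steps of this one class; four in five of them lie from +18.3 kcal/mol to +19.8 kcal/mol; the step told here stands inside that range. For a further step of the class: add 19.1 kcal/mol to its electronic reaction energy to obtain the one in free energy; margin 0.8 kcal/mol, that range's farthest reach from its median; both margins are on the correction between the two kinds of energy, neither on the level's own error. For this step the coarser estimate is -36.4 kcal/mol, the computed value -35.4 kcal/mol: 1.0 kcal/mol away, inside the coarser rule's margin of 2.0 kcal/mol. With the class's median, -54.5 kcal/mol plus 19.1 kcal/mol, the estimate for this step, -35.4 kcal/mol, meets the computed value to the tenth; here the class's rule comes nearer.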